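Take the groups as drawn in `C[C@@]1(c2n[c:9](C(=O)NCc3ccc(F)cc3)[c:6]([O-:2])c(=O)[nH]2)CCCCN1.[CH3:5][Cl:8]>>C[C@@]1(c2n[c:9](C(=O)NCc3ccc(F)cc3)[c:6]([O:2][CH3:5])c(=O)[nH]2)CCCCN1.[Cl-:8]`. O2 carries the formal negative charge and is bonded to the ring carbon C6. C6 has two ring neighbours: C9, which bears the amide group, and a ring carbonyl carbon. In the other reactant, C5 is a methyl carbon with three hydrogens and Cl8 on it.

Which bonds have to change? O2-C5 forms and C5-Cl8 breaks, and the chlorine leaves as chloride. The step is a displacement of halide from an alkyl halide by an aryloxide.

How long are these two bonds at the saddle point, and how do those lengths compare with the bonds on either side of the reaction? The computation yields a C5-Cl8 separation of 1.81 Å at the reactant end. Beside it stand O2-C5 at 1.99 Å and C5-Cl8 at 2.28 Å at the transition state, and then O2-C5 at 1.43 Å at the path's product end.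

What do the bond orders say of the same structure? Here, GFN2-xTB supplied the Wiberg bond orders and the charges. The computed saddle point has a bond order of 0.35 for O2-C5 in the transition structure, beside a bond order of 0.51 for C5-Cl8.

Does the change reach the ring bonds around C6? The ring side of that structure carries a bond order of 1.40 for C6-O2 and a bond order of 1.35 for C9-C6.

Which partner gives electrons? In the calculation, the substrate has given up charge at the transition state, and the chloromethane has taken up charge at the saddle point.

How large is the barrier, and where does the step finish? The neural network potential OrbMol v2 yielded the energies and structures. For the energies, the scale is gas-phase free energy (1 atm, 298 K, Grimme's treatment of low modes), from the separated molecules, if nothing else is said. The computed step has a barrier that comes to 18.4 kcal/mol. It closes with a reaction energy of 6.5 kcal/mol between the isolated, relaxed molecules of both sides. The path was traced from a single initial conformer. The potential imitates ωB97M-V with def2-TZVPD. In a polar solvent, which stabilises the halide ion, such an alkylation as a rule runs downhill; the uphill reaction energy holds for the gas phase.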